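The question is which bonds change in `FC(F)(F)[C:6]([CH:2]=[C:3]=[O:7])=[O:8].COC(=O)[CH:10]=[O:5]>>COC(=O)[C@@H:10]1[O:8][C:6](C(F)(F)F)=[CH:2][C:3](=[O:7])[O:5]1`, how high the barrier stands, and where the transition state lies. In the ketene `[O:7]=[C:3]=[CH:2][C:6](=[O:8])C(F)(F)F`, C6 carries the trifluoromethyl group and the carbonyl oxygen O8, and C2 joins C6 to the ketene carbon C3, which bears O7. In the aldehyde `COC(=O)[CH:10]=[O:5]`, C10 carries the ester group and the aldehyde oxygen O5.

Two bonds form, O8-C10 and C3-O5. C6-C2 rises to a double bond. O8-C6 drops to a single bond, C2-C3 drops to a single bond and C10-O5 drops to a single bond. The product as drawn holds a six-membered ring, with the trifluoromethyl group and the ester group on its carbons. The step drawn here, read from left to right, is a [4+2] cycloaddition of an alpha-oxoketene with a carbonyl compound to a 1,3-dioxin-4-one.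

The forecaster reasoned that the trifluoromethyl group should make C3 the most reactive site and that O5 should act as the nucleophile. It expected C3-O5 to change before O8-C10 because O8 should be a weak nucleophile. The forecaster reasoned that a discrete charge-separated intermediate would find no stabilization, so the path should run in a single stage. The forecaster thought the reluctant donor O5 and repulsion between the carbonyl groups on C10 would raise the barrier of a very reactive ketene. It expected a central transition state with the leading bond partly formed and the trailing bond barely begun.

Now the calculation. What follows is electronic energy at B3LYP-D3(BJ)/def2-SVP in the gas phase wherever nothing else is named, with each barrier counted from the complex of the two partners. By bond order is meant the Wiberg bond order in the IAO basis. The two bonds to watch are O8-C10 and C3-O5, and in the calculation 1% into the stretch of the path in which the bonds change, the electronic energy at B3LYP-D3(BJ)/def2-SVP in the gas phase stands at 1.2 kcal/mol above the complex of the two partners; O8-C10 is 2.36 Å long (bond order 0.08), C3-O5 is 2.42 Å long (0.07).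

Where does the transition state lie? The transition state lies at 42% of the stretch of the path in which the bonds change. On the position of the saddle point, the blind forecast that the transition state would be central does not hold: judged by how far the bond changes have come at the transition state, 25% on average (under 40% early, over 60% late), the transition state is early; the per cent of the stretch says where it lies on the way, which is another measure.

How high is the barrier? The calculation gives a 6.0 kcal/mol barrier in electronic energy above the complex of the two partners at ωB97M-V/def2-TZVP//B3LYP-D3(BJ)/def2-SVP in the gas phase. Beside it stands a 3.6 kcal/mol barrier in electronic energy above the complex of the two partners at B3LYP-D3(BJ)/def2-SVP in the gas phase. The blind forecast of 12.0 kcal/mol for the barrier in electronic energy above the complex of the two partners at B3LYP-D3(BJ)/def2-SVP in the gas phase lies 8.4 kcal/mol over the calculated value.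

Do the two new bonds change together or one after the other? At the transition state, C3-O5 and O8-C10 are about equally far along. Along the path, C3-O5 is half changed at 62% of the stretch of the path in which the bonds change, and O8-C10 is half changed at 64% of that stretch. As for the sequence, the blind forecast that C3-O5 would change before O8-C10 along the path stays open: the calculation does not settle it. The forecast that the path would run in one stage holds: the path has a single stage.

The same atoms come up once more, O8 with C10 and C3 with O5, and in the computed path 98% into the stretch of the path in which the bonds change, the electronic energy at B3LYP-D3(BJ)/def2-SVP in the gas phase stands at 16.9 kcal/mol below the complex of the two partners; O8-C10 is 1.47 Å long (bond order 0.86), C3-O5 is 1.42 Å long (0.91). The point at 98% of that stretch is not the path's end: its energy stands 5.1 kcal/mol above the minimum at the product end of the path. The step has a reaction energy in electronic energy between the minima at the two ends of the path at B3LYP-D3(BJ)/def2-SVP in the gas phase that comes to -22.0 kcal/mol.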